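`O=[C:7](C[CH:1]=[O:2])[CH:8](O)[OH:6]`

Read the drawing from the middle outward: the ketone carbon C7 carries its oxygen and has two neighbours, a methylene group leading to the aldehyde carbon C1, and the carbon C8, which bears two hydroxyl groups and a hydrogen: `O=[C:7](C[CH:1]=[O:2])[CH:8](O)[OH:6]>>O[CH:8]=[O:6].O=[C:7]1C[CH:1]1[OH:2]`. A carbon-carbon bond forms, a hydrogen-oxygen bond forms, a carbon-carbon bond breaks, a hydrogen-oxygen bond breaks, a carbon-oxygen single bond becomes a double bond and a carbon-oxygen double bond becomes a single bond: this step and the other members of its class, steps that start from one molecule, taken from two public data sets and computed anew, share this pattern of bonds. In the steps of one class the same bonds change and the same ones share an atom; the members have at most 10 non-hydrogen atoms. One of the two hydroxyl groups on C8 is the reacting one, with oxygen O6 and hydrogen H6. The aldehyde carbon C1 bears O2 as its double-bonded oxygen and one hydrogen. C7 bears no hydrogen, and the methylene group stands between C7 and C1. At the saddle point the reacting atoms form a ring of six atoms. The C8-C7 bond breaks and C8-O6 rises to a double bond. The O6-H6 bond breaks and the O2-H6 bond forms, and C1-O2 drops to a single bond. The C7-C1 bond forms. Two molecules come out: formic acid `O=CO`, and `O=[C:7]1C[CH:1]1[OH:2]`, a cyclopropanone, whose three-membered ring of C7, the methylene carbon and C1 is new and whose C1 now bears a hydroxyl group. The geometries come from B3LYP-D3(BJ)/def2-SVP; the barriers, electronic energies in the gas phase, count from the minimum at the reactant end of the path. This step's barrier reads 63.7 kcal/mol at B3LYP-D3(BJ)/def2-SVP and 69.3 kcal/mol at ωB97M-V/def2-TZVP, a move by +5.6 kcal/mol. The class's own record, 178 steps computed alike: a median move of +4.3 kcal/mol, eight of ten from +1.9 kcal/mol to +7.0 kcal/mol: this step lies inside that span. For a next step of this class computed alike, add the class's median to its barrier at B3LYP-D3(BJ)/def2-SVP and allow 2.7 kcal/mol either way for the barrier at ωB97M-V/def2-TZVP: in the class itself that held for eight of ten or more of the steps. Left as it stands, this step's 63.7 kcal/mol at B3LYP-D3(BJ)/def2-SVP lies 5.6 kcal/mol from its barrier at ωB97M-V/def2-TZVP; with the median added the sum reads 68.0 kcal/mol and misses by 1.3 kcal/mol: within the allowance. This step belongs to the 178 steps counted.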